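The question is which bonds change in the step `C[SiH:8](C)[O:1]/[C:4](C(F)(F)F)=[CH:6]\[C:7](c1ccccn1)=[O:2]>>C[SiH:8](C)[O:2]/[C:7](c1ccccn1)=[CH:6]\[C:4](C(F)(F)F)=[O:1]`, and what barrier the calculation gives for it. As drawn, from left to right, this step is a 1,5-shift of a silyl group between the two oxygens of a silyl enol ether of a 1,3-dicarbonyl compound. The bond to be made is O2-Si8 and the bond to be broken is O1-Si8, so Si8 passes from one end of the chain O1, C4, C6, C7, O2 to the other end. Four further bonds of that chain change their order as drawn. C7-C6 rises to a double bond and C4-O1 rises to a double bond. O2-C7 drops to a single bond and C6-C4 drops to a single bond. Si8 bears two methyl groups and one hydrogen, and all three stay on it in the same step. No atom carries a formal charge in either molecule. In the reactant, C4 bears O1, the trifluoromethyl group and its double bond to C6. C6 carries one hydrogen and keeps it. C7 is a carbonyl carbon: it bears O2 and a pyridine ring, attached through the ring carbon next to the ring nitrogen. As drawn, O1 and C7 stand on the same side of the C4-C6 double bond. In the product, C7 bears the silylated oxygen O2 beside the pyridine ring, C4 is a carbonyl carbon with the trifluoromethyl group, and O2 and C4 stand on the same side of the C7-C6 double bond. On geometries from B3LYP-D3(BJ)/def2-SVP throughout: electronic energies in the gas phase, with barriers from the reactant at its lowest located minimum. This step's barrier is 11.5 kcal/mol at M06-2X/def2-TZVP and 9.7 kcal/mol at ωB97M-V/def2-TZVP: it moves by -1.8 kcal/mol. Over 96 steps of the class, computed alike, that change has a median of -1.3 kcal/mol; its middle eight tenths run from -1.8 kcal/mol to -0.6 kcal/mol: this step lies at the lower edge of that span. The barrier at M06-2X/def2-TZVP with the class's median added came within 0.7 kcal/mol of the barrier at ωB97M-V/def2-TZVP in eight of ten or more of these steps: allow for as much on a next step of the class. For this step too the sum came within the allowance: 10.2 kcal/mol, 0.5 kcal/mol from its barrier at ωB97M-V/def2-TZVP; with nothing added the two barriers lie 1.8 kcal/mol apart; this step is one of the 96 steps counted.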